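`[H]/N=[C:6](N)\[N+:4](=[N:9]/[H])[NH-:1]`

N1-C6 has to be made and C6-N4 has to be broken in `[H]/N=[C:6](N)\[N+:4](=[N:9]/[H])[NH-:1]>>[H]/N=[C:6](/N)[NH:1]/[N:4]=[N:9]/[H]`. By its class are meant the steps of two public data sets, computed anew, that share its pattern of bonds formed, broken and changed in order between the same elements.

The reactant is a neutral molecule built on a chain of three nitrogens, N1, N4 and N9, and it carries two formal charges. N4 is the middle atom of that chain and bears the positive charge. It has three neighbours, with a double bond to N9 and single bonds to N1 and C6. N1, at one end of the chain, bears the negative charge and one hydrogen. N9, at the other end, also has one hydrogen. C6 is a carbon with three nitrogens around it: N4, an amino group, and an imine nitrogen that has one hydrogen and is joined to C6 by a double bond. No ring is drawn on either side of the arrow.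

The change is one of connection. C6 leaves N4 for the neighbouring N1 and carries its amino group and imine nitrogen along as one unit. One bond forms and one breaks, while N1 and N4 stay joined and the chain of three nitrogens stays intact. N4-N9 is drawn as a double bond on both sides of the arrow. In the product, the new bond N1-C6 gives N1 three neighbours: C6, N4 and its hydrogen. N4 now bears N1 and N9 alone, and the drawing has no formal charges.

On geometries from B3LYP-D3(BJ)/def2-SVP throughout: electronic energies in the gas phase, with barriers from the minimum at the reactant end of the path. 44.1 kcal/mol at M06-2X/def2-TZVP, 43.3 kcal/mol at ωB97M-V/def2-TZVP: this step's barrier moves by -0.8 kcal/mol between the two. That move has a median of -0.1 kcal/mol in its class (59 steps computed alike) and runs from -1.8 kcal/mol to +0.6 kcal/mol in eight of ten: this step lies inside that span. The class's median move, -0.1 kcal/mol, is small: what counts on a next step of this class computed alike is the allowance: the barrier at M06-2X/def2-TZVP with the median added came within 1.7 kcal/mol of the barrier at ωB97M-V/def2-TZVP in eight of ten or more of these steps. For this step too the sum came within the allowance: 44.0 kcal/mol, 0.7 kcal/mol from its barrier at ωB97M-V/def2-TZVP; with nothing added the two barriers lie 0.8 kcal/mol apart; this step is itself among the 59 steps counted.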